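`O=[N+]([O-])c1ccc([C@@:1]2(C(F)(F)F)[CH2:8][C:7](=O)[O:6]2)cc1`

Which bonds have to be made and broken among C1, C8, C7 and O6 in `O=[N+]([O-])c1ccc([C@@:1]2(C(F)(F)F)[CH2:8][C:7](=O)[O:6]2)cc1>>O=[C:7]=[O:6].O=[N+]([O-])c1ccc([C:1](C(F)(F)F)=[CH2:8])cc1`?

The step drawn here, read from left to right, is a loss of carbon dioxide from a beta-lactone ([2+2] cycloreversion to an alkene).

What is the starting molecule? It is `O=[C:7]1[CH2:8][C@@:1](c2ccc([N+](=O)[O-])cc2)(C(F)(F)F)[O:6]1`, and its core is a four-membered ring. The ring runs from C1 to C8, from C8 to C7, from C7 to O6 and from O6 back to C1. C7 is the carbonyl carbon, with an oxygen outside the ring double-bonded to it, and O6 is the ring oxygen, so C7 and O6 belong to the ester group.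

What sits at the atoms of that ring? C1 is a quaternary carbon and a stereocentre: beside its ring bonds to O6 and C8, it carries a trifluoromethyl group and a para-nitrophenyl group. C8 is a methylene, with two hydrogens and no other substituent. C7 carries its carbonyl oxygen and its two ring bonds. O6 is bonded to C1 and C7 alone.

Which bonds are lost? C8-C7 breaks, which parts the methylene from the carbonyl carbon. C1-O6 breaks, which parts the ring oxygen from the quaternary carbon. These two ring bonds share no atom, so the ring comes apart into two pairs of atoms: C7 with O6, and C1 with C8.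

What is new in the products? O6-C7 rises to a double bond, and C7 now bears two doubly bonded oxygens in `O=C=O`. C8-C1 rises to a double bond in `[CH2:8]=[C:1](c1ccc([N+](=O)[O-])cc1)C(F)(F)F`, where C1 bears the trifluoromethyl and para-nitrophenyl groups and C8 is a methylene end. The stereocentre at C1 is gone.

Barriers from the reactant at its lowest located minimum, in electronic energy, in the gas phase, on geometries optimised at B3LYP-D3(BJ)/def2-SVP. +7.7 kcal/mol: by so much this step's barrier moves from B3LYP-D3(BJ)/def2-SVP, 39.8 kcal/mol, to ωB97M-V/def2-TZVP, 47.5 kcal/mol. Eight of ten of the 166 steps of its class computed alike show a move between +4.3 kcal/mol and +8.0 kcal/mol, with a median of +6.4 kcal/mol: this step lies inside that span. The barrier at B3LYP-D3(BJ)/def2-SVP with the class's median added came within 2.1 kcal/mol of the barrier at ωB97M-V/def2-TZVP in eight of ten or more of these steps: allow for as much on a next step of the class. Tried on this step: 46.2 kcal/mol expected, 47.5 kcal/mol found at ωB97M-V/def2-TZVP: off by 1.3 kcal/mol, inside the allowance.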